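Four bonds have to change in `C[O:5][CH2:1][C:7]1(O)O[O:6]1>>C[O:5][C:7]1(O)O[O:6][CH2:1]1`: C7-O5 forms, C1-O6 forms, C7-O6 breaks and C1-O5 breaks. Two carbon-oxygen bonds form and two carbon-oxygen bonds break: this step and the other members of its class, steps that start from one molecule, taken from two public data sets and computed anew, share this pattern of bonds. In the steps of one class the same bonds change and the same ones share an atom; the members have at most 9 non-hydrogen atoms. The reactant is a small molecule built around a three-membered ring of C7, O6 and a second, unlabelled oxygen atom, a dioxirane ring whose two oxygen atoms are bonded to each other. Outside the ring, C7 bears a hydroxyl group and the methylene carbon C1. C1 in turn carries O5, the oxygen atom of a methoxy group. The two carbon atoms C1 and C7 are directly bonded, and each holds one of the two reacting oxygen atoms: O5 on C1, O6 on C7. At the saddle point C1, O5, C7 and O6 form a ring of four atoms. The product has a four-membered ring of C7, C1, O6 and the unlabelled oxygen atom, a dioxetane ring. C7 now bears the methoxy group and the hydroxyl group, and C1 is a ring methylene bonded to O6. In this class one molecule passes through the saddle point; level, geometries and harmonic frequencies: B3LYP-D3(BJ)/def2-SVP, gas phase; both barriers count from the minimum at the reactant end of the path. Zero-point energy is what a molecule's vibrations keep at absolute zero; a barrier takes in its change from starting point to saddle point. This step's barrier is 78.0 kcal/mol in electronic energy and 75.1 kcal/mol with zero-point energy: a correction of -2.9 kcal/mol. Counted over 127 of the class's steps, the correction has a median of -3.4 kcal/mol; the middle four fifths reach from -4.2 kcal/mol to -2.8 kcal/mol; the step told here lies inside that range. With 3.4 kcal/mol taken off, the electronic barrier met the barrier with zero-point energy within 0.8 kcal/mol in at least four of five counted steps; the same serves for a further step of the class. The rule's answer for this step is 74.6 kcal/mol, the calculated barrier 75.1 kcal/mol; they part by 0.5 kcal/mol: inside the margin.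

How often such an estimate holds was counted on some computed cases of the class; for further cases it may hold less often.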